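What happens to the acyl group in this ester, and how high is the barrier for it?

Good question; start from what the drawings show. Take the reactant, `CC(C)(C)[C:6](=O)[O:3]/[C:8](C)=[CH:9]\[C:5](C(F)(F)F)=[O:2]`. C6 is the carbonyl carbon of an ester group and carries a tert-butyl group. Its single-bonded oxygen, O3, links it to C8. C8 also bears a methyl group and is double-bonded to C9, a carbon with one hydrogen. C9 is joined to C5, and C5 bears a trifluoromethyl group and the ketone oxygen O2. So a chain of O3, C8, C9, C5 and O2 connects two oxygens, with O3 and C5 on the same side of the C8-C9 double bond.

Now take the product, `CC(C)(C)[C:6](=O)[O:2]/[C:5](C(F)(F)F)=[CH:9]\[C:8](C)=[O:3]`. C6 keeps its own carbonyl oxygen and its tert-butyl group, but it sits on O2. O3 is the ketone oxygen on C8, beside the methyl group, and the trifluoromethyl group stays on C5. Read across the arrow, bond by bond. O2-C6 forms and O3-C6 breaks. In the chain, C5-C9 rises to a double bond and C8-O3 rises to a double bond, while O2-C5 drops to a single bond and C9-C8 drops to a single bond. The ketone stood at C5 and stands at C8 in the product. So the acyl group passes from O3 to O2 across the chain, and your question about height belongs to the saddle point between these two structures.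

No structure was relaxed in a solvent: each number there rests on single points at the gas-phase geometries and is set against the gas phase; energies are electronic, at B3LYP-D3(BJ)/def2-SVP, the barrier counted from the minimum at the reactant end of the path; 0.5 kcal/mol or less counts as about the same. The calculation gives this acyl shift a barrier of 12.2 kcal/mol in the gas phase. In acetonitrile the conductor-like model raises the barrier by 1.2 kcal/mol and SMD raises it by 1.0 kcal/mol. In toluene the conductor-like model raises the barrier by 0.6 kcal/mol and SMD raises it by 0.4 kcal/mol: the second counts as about the same as in the gas phase. Acetonitrile leaves the barrier 0.6 kcal/mol above where toluene leaves it, both in the conductor-like model. By charge is meant the IAO charge. As drawn, the labelled atoms are the acyl carbon C6, the two oxygens O2 and O3, and the chain carbons C5, C9 and C8, and at them O2-C6 forms, O3-C6 breaks, C5-C9 and C8-O3 rise to double bonds, and O2-C5 and C9-C8 drop to single bonds. The labelled atoms bear 0.16 e more charge, whatever its sign, at the transition state than at the reactant end of the path. Of every 100 steps computed alike whose labelled atoms bear over 0.10 e more charge, signs aside, at the transition state, acetonitrile in the conductor-like model lowers the barrier in 64, leaves it about the same in 20 and raises it in 16: this step is one of the 16 with the higher barrier; in SMD acetonitrile raises this step's barrier.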